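`N#C[C:2]#[N+:1][O-:9].C[C:8](C1CC1)=[S:4]`

One group separates the two reactions: C2 carries a cyano group in `N#CC#[N+][O-]` and a chloro group in `[O-][N+]#CCl`, and each meets the same partner, `CC(=S)C1CC1`. Drawn with labels, the cyano member is `N#C[C:2]#[N+:1][O-:9].C[C:8](C1CC1)=[S:4]>>C[C@@:8]1(C2CC2)[O:9][N:1]=[C:2](C#N)[S:4]1` and the chloro member is `Cl[C:2]#[N+:1][O-:9].C[C:8](C1CC1)=[S:4]>>C[C@:8]1(C2CC2)[O:9][N:1]=[C:2](Cl)[S:4]1`. In both, two bonds form, C2-S4 and O9-C8, while S4-C8 drops to a single bond and N1-C2 drops from a triple to a double bond. The product carries a five-membered ring of C8, O9, N1, C2 and S4. The varied group stands on C2, an atom that gains a bond: C2 is the carbon end of C2-S4. O9-C8 forms at the other side of the ring, with N1 between C2 and O9. What does this exchange at C2 do to the barrier? How far has each new bond come at the transition state, and how evenly do the two change? Where does each step end?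

For the energies, here the level is ωB97M-V/def2-TZVP//B3LYP-D3(BJ)/def2-SVP in the gas phase, energies are told in electronic energy and a barrier is measured from the separated molecules, save where something else is named. For the barrier itself, from the chloro member to the cyano member the barrier in electronic energy above the separated molecules at ωB97M-V/def2-TZVP//B3LYP-D3(BJ)/def2-SVP in the gas phase goes up by 4.1 kcal/mol, from 2.7 kcal/mol to 6.8 kcal/mol. The two transition states can now be read bond by bond, and bond orders are Wiberg bond orders in the IAO basis, at B3LYP-D3(BJ)/def2-SVP. In the calculation, the transition state is early in both members. C2 bears the exchanged group, and the bond to ask about next is C2-S4. The share of its change in bond order that C2-S4 has made at the transition state of the cyano member, 28%, is larger than that at the transition state of the chloro member, 22%. The ring has a second forming bond, O9-C8, and the two can also be averaged. The two members are about the same in the mean share of their change in bond order that the two forming bonds have made and the share of its change in bond order that O9-C8 has made, all at the transition state. How evenly the two forming bonds change is a separate measure, the synchronicity. The synchronicity at the transition state of the cyano member, 0.79, is smaller than that at the transition state of the chloro member, 0.87.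

The products are `C[C@@]1(C2CC2)ON=C(C#N)S1` for the cyano member and `C[C@]1(C2CC2)ON=C(Cl)S1` for the chloro member. For these two ring closures, the reaction energy in electronic energy between the separate, relaxed molecules of the two sides at ωB97M-V/def2-TZVP//B3LYP-D3(BJ)/def2-SVP in the gas phase for the cyano member, -45.3 kcal/mol, is higher than that for the chloro member, -53.6 kcal/mol. The geometry step of the calculation has its own pair of barriers, and the barrier in electronic energy above the separated molecules at B3LYP-D3(BJ)/def2-SVP in the gas phase for the cyano member, 3.7 kcal/mol, is higher than that for the chloro member, -1.6 kcal/mol.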